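Question: which bonds change in `COC(=O)c1ccc([C:4]2=[C:6](C#N)[C@@H:8]3O[C@H:5]2[CH:9]=[CH:3]3)cc1>>COC(=O)c1ccc(-[c:4]2[c:6](C#N)[cH:8]o[cH:5]2)cc1.[CH:3]#[CH:9]`, and how high is the barrier of this step?

As drawn, C4 bears a benzene ring with a methyl ester group para to it, and C6, its partner in the ring double bond, bears a cyano group. The step drawn here, read from left to right, is a retro-Diels-Alder loss of an alkyne from a 7-oxanorbornadiene to a furan.

The reactant is a bicycle: a six-membered carbon ring spanned by a single oxygen bridge. That oxygen is bonded to C8 and C5, the two bridgehead carbons, and each of these also bears one hydrogen. C8 is bonded to C6 and C3, and C5 is bonded to C4 and C9. Two carbon bridges therefore run between the bridgeheads, each of two atoms. One consists of C6 and C4, which hold the cyano group and the aryl group on their double bond. The other consists of C9 and C3, joined by a double bond, with one hydrogen on each carbon and no other substituent.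

This second bridge is the part that is lost. Two bonds break: C8-C3 and C5-C9, the single bonds that tie the bridge to the bridgeheads. The oxygen stays bonded to C8 and C5. Within the remaining ring, C8-C6 rises to a double bond and C4-C5 rises to a double bond, while C6-C4 drops to a single bond. In the lost bridge, C9-C3 rises to a triple bond. The ester and the cyano group appear in no bond that changes.

What is new is a furan ring holding the oxygen, C8, C6, C4 and C5, with a hydrogen on C8 and on C5, and a free alkyne of C3 and C9, with a hydrogen on each.

Both barriers count from the reactant at its lowest located minimum, at B3LYP-D3(BJ)/def2-SVP in the gas phase, with geometries and harmonic frequencies of that level; in this class one molecule passes through the saddle point. Vibrations keep half a quantum each even at absolute zero: the zero-point energy; its change on the way to the saddle point goes into the barrier. 39.9 kcal/mol in electronic energy, 36.5 kcal/mol with zero-point energy: a correction of -3.4 kcal/mol. Four in five of 196 counted reactions of the class show a correction from -3.4 kcal/mol to -2.3 kcal/mol, median -2.9 kcal/mol. A margin of 0.6 kcal/mol around the electronic barrier less 2.9 kcal/mol took in at least four in five of these reactions: keep it for a further reaction. Here: 39.9 kcal/mol less 2.9 kcal/mol leaves 37.0 kcal/mol, against 36.5 kcal/mol computed: 0.5 kcal/mol apart, inside the margin.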